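Two bonds have to be made and one broken in `C1C[C:1](=[O+:8][O-:4])C1.C1CC1C[SH:9]>>C1C[C:1]([O:8][OH:4])([S:9]CC2CC2)C1`: C1-S9 and O4-H9 form, and S9-H9 breaks. As drawn, from left to right, this step is an addition of the S-H bond of a single thiol molecule across a carbonyl oxide, computed in the gas phase. Partner A is `[O-:4][O+:8]=[C:1]1CCC1`, which bears C1, O4 and O8, and partner B is `[SH:9]CC1CC1`, which bears H9 and S9. In partner A, C1 is a ring carbon double-bonded to O8, which carries the formal positive charge, and O4 carries the formal negative charge. In partner B, S9 bears H9 and a methylene group. Partner A contains a four-membered ring and partner B a three-membered ring. In the product, C1 carries S9 and O8, O4 carries the former H9, and C1-O8 drops to a single bond.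

Do the three bonds change in one stage or in more? How far has each bond come at the transition state? Which partner gives electrons?

The optimised structure has C1-S9 at 2.62 Å and O4-H9 at 1.66 Å and S9-H9 at 1.43 Å at the transition state. For reference, the calculation places an S9-H9 distance of 1.37 Å at the reactant end of the path, and the new bonds end with a C1-S9 distance of 1.85 Å at the product end of the path and an O4-H9 distance of 0.98 Å. For the progress of each bond, charges are IAO charges and bond orders are Wiberg bond orders in the IAO basis, at B3LYP-D3(BJ)/def2-SVP. C1-S9 stands at 23% of its change in bond order at the transition state, O4-H9 stands at 17% of its change in bond order and S9-H9 stands at 16% of its change in bond order. The three forming and breaking bonds have made 18% of their change in bond order on average, and this is an early transition state. At the transition state, O4-H9 and S9-H9 are about equally far along, and along the path O4-H9 and S9-H9 change together. Along the path the bonds change in one stage.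

Turning to the electrons, partner B has given up 0.06 e of charge at the transition state, and partner A has taken up 0.06 e of charge at the transition state. Among the frontier orbitals, the gap from the HOMO of partner B to the LUMO of partner A at B3LYP-D3(BJ)/def2-SVP, 4.4 eV, is smaller than the gap from the HOMO of partner A to the LUMO of partner B at B3LYP-D3(BJ)/def2-SVP, 6.9 eV.

Energies come next, and unless something else is named, barriers are counted from the complex of the two partners and given in free energy (low modes after Grimme, 1 atm), in the gas phase, at ωB97X-D/def2-SVP//B3LYP-D3(BJ)/def2-SVP. How high is the climb? The calculation gives a barrier of 4.1 kcal/mol in free energy (low modes after Grimme, 1 atm) above the complex of the two partners at ωB97X-D/def2-SVP//B3LYP-D3(BJ)/def2-SVP in the gas phase. How much does the number depend on the method? Keeping the structures of the saddle point and of the minima on both sides as B3LYP-D3(BJ)/def2-SVP gave them, the barrier in free energy (low modes after Grimme, 1 atm) above the complex of the two partners in the gas phase is 2.1 kcal/mol at B3LYP-D3(BJ)/def2-SVP, 4.7 kcal/mol at M06-2X/6-311+G(d,p), 4.1 kcal/mol at ωB97M-V/def2-TZVP, 5.4 kcal/mol at ωB97X-D/def2-TZVP and 4.1 kcal/mol at ωB97X-D/def2-SVP.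

What does it cost, in electronic energy, to bend each partner into shape? The electronic distortion energy of partner A at B3LYP-D3(BJ)/def2-SVP in the gas phase, 7.2 kcal/mol, is larger than that of partner B, 2.1 kcal/mol. Beside these costs stands an electronic interaction energy of -22.6 kcal/mol between the two distorted partners at the transition state at B3LYP-D3(BJ)/def2-SVP in the gas phase.

Where does the step end? Its end comes with a -34.3 kcal/mol reaction energy in free energy (low modes after Grimme, 1 atm) between the minima at the two ends of the path at ωB97X-D/def2-SVP//B3LYP-D3(BJ)/def2-SVP in the gas phase.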